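Which bonds change between the labelled atoms in `c1coc([C@@H:3]2[CH:1]=[CH:8][O:4]2)n1>>c1coc(/[CH:3]=[CH:1]/[CH:8]=[O:4])n1`, and how high is the barrier of this step?

The oxazole ring sits directly on C3, joined through its carbon between the ring oxygen and the ring nitrogen; C3 also bears one hydrogen, and C1, next to it, bears one hydrogen and no other group. The step drawn here, read from left to right, is a four-electron ring opening of a 2H-oxete.

The reactant holds a four-membered ring of C3, C1, C8 and O4, with one double bond in it, between C1 and C8. O4 is the ring oxygen and bears no substituent; it is bonded to C3 on one side and to C8 on the other. C8 bears one hydrogen, so each of the three carbons of this ring carries one hydrogen. C3 is the saturated carbon of the ring. Its four different neighbours are the hydrogen, the oxazole ring, C1 and O4, and it is the one stereocentre of the reactant. The oxazole ring has five members, namely an oxygen, a nitrogen and three carbons; it carries no label, and none of its bonds is among those that change.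

Reactant and product are isomers, and all four bonds of the four-membered ring change in this step. One of them is lost: O4-C3 breaks, and the ring is open. The oxazole ring stands on one end of that bond, and O4 is the other end. O4-C8 rises to a double bond, C1-C3 rises to a double bond, and C8-C1 drops to a single bond. What is new in the product is the aldehyde group, with C8 as its carbon, and the double bond between C1 and C3, drawn trans, with the oxazole ring on C3 and the aldehyde group on C1. The stereocentre at C3 is gone.

In this class one molecule passes through the saddle point; level, geometries and harmonic frequencies: B3LYP-D3(BJ)/def2-SVP; an ideal gas, 298.15 K, 1 atm; barriers count from the reactant at its lowest located minimum. The Gibbs free energy of activation is the electronic barrier plus the changes in zero-point energy and thermal enthalpy, plus the entropy term, which is minus the temperature times the change in entropy. This reaction's barrier: 18.0 kcal/mol in electronic energy, 16.8 kcal/mol in free energy; the correction is -1.2 kcal/mol. Over 212 counted reactions of the class: a median of -1.9 kcal/mol, -2.6 kcal/mol to -1.0 kcal/mol for four in five; here it lies inside that range. What to try on a further reaction of the class: take off 1.9 kcal/mol, allow a margin of 0.9 kcal/mol; at least four cases in five stayed inside that. Here: 16.1 kcal/mol with the median correction, 16.8 kcal/mol by the calculation: 0.7 kcal/mol apart, inside the margin.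

How often such an estimate holds was counted on some computed cases of the class; for further cases it may hold less often.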